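`CCC[C:6](=[O:3])[C:7](C)(C)[B:2](C)C`

A: Start at C6, the ketone carbon. It carries a propyl chain and a double bond to O3. Its neighbour C7 carries two methyl groups and the boron atom B2, and B2 holds two methyl groups of its own.

B: So boron sits on the carbon next to the carbonyl group. Draw the whole step.

A: It reads `CCC[C:6](=[O:3])[C:7](C)(C)[B:2](C)C>>CCC[C:6]([O:3][B:2](C)C)=[C:7](C)C`.

B: Which bonds have to change?

A: B2-O3 forms and B2-C7 breaks. C7-C6 rises to a double bond, and C6-O3 drops to a single bond.

B: And the groups around them?

A: The propyl chain stays on C6, and C7 keeps its two methyl groups. The two methyl groups on boron also stay in place in both drawings.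

A: As drawn, from left to right, this step is a 1,3-shift of boron from carbon to oxygen in an alpha-boryl ketone.

B: Where do the structures come from?

A: The saddle point and the minima on both sides were optimised at B3LYP-D3(BJ)/def2-SVP. Then M06-2X/def2-TZVP and PBE0-D3(BJ)/def2-SVP enter as single points on those geometries.

B: That leaves open questions. How far does the barrier differ from level to level? How high is it at each level? And what separates reactant from product?

A: We need the convention for the energies. Here the level is B3LYP-D3(BJ)/def2-SVP in the gas phase, energies are told in electronic energy and a barrier is measured from the reactant at its lowest located minimum, save where something else is named.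

B: Take the differences ahead of the barriers. What does going to M06-2X/def2-TZVP do?

A: From B3LYP-D3(BJ)/def2-SVP to M06-2X/def2-TZVP//B3LYP-D3(BJ)/def2-SVP the barrier, counted from the reactant at its lowest located minimum, falls by 1.4 kcal/mol; both barriers are in electronic energy in the gas phase.

B: And going to PBE0-D3(BJ)/def2-SVP?

A: From B3LYP-D3(BJ)/def2-SVP to PBE0-D3(BJ)/def2-SVP//B3LYP-D3(BJ)/def2-SVP the barrier, counted from the reactant at its lowest located minimum, falls by 3.0 kcal/mol; both barriers are in electronic energy in the gas phase.

B: Now the barriers themselves, starting from the geometry's own level.

A: For this saddle point, the barrier in electronic energy above the reactant at its lowest located minimum in the gas phase, always with the saddle point and the minima on both sides as optimised at B3LYP-D3(BJ)/def2-SVP, comes to 11.1 kcal/mol at B3LYP-D3(BJ)/def2-SVP, 9.7 kcal/mol at M06-2X/def2-TZVP and 8.1 kcal/mol at PBE0-D3(BJ)/def2-SVP.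

B: Then the two ends of the path, `CCCC(=O)C(C)(C)B(C)C` and `CCCC(OB(C)C)=C(C)C`. What lies between them?

A: The calculation finds a -22.5 kcal/mol reaction energy in electronic energy between the reactant and the product, each at its lowest located minimum at B3LYP-D3(BJ)/def2-SVP in the gas phase. Next comes a -22.6 kcal/mol reaction energy in electronic energy between the reactant and the product, each at its lowest located minimum at M06-2X/def2-TZVP//B3LYP-D3(BJ)/def2-SVP in the gas phase. The remaining level gives a -20.9 kcal/mol reaction energy in electronic energy between the reactant and the product, each at its lowest located minimum at PBE0-D3(BJ)/def2-SVP//B3LYP-D3(BJ)/def2-SVP in the gas phase.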